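In `C[C@H:9]1[C:3](=O)[CH:2]=[C:1]1C(F)F>>C/[CH:9]=[C:1](\C(F)F)[CH:2]=[C:3]=O` the bond to break is C3-C9, and no bond between new partners has to be made. The starting material is a ketone built on a four-membered ring, with one carbon-carbon double bond inside the ring. C3 carries the carbonyl oxygen, C2 carries one hydrogen and is double-bonded to C1, and C1 carries the difluoromethyl group. C9, the ring carbon joined to both C1 and C3, carries a methyl group and one hydrogen, and it is a stereocentre as drawn. Breaking C3-C9 opens the ring. In the open-chain ketene that results, C1-C9 rises to a double bond, C2-C1 drops to a single bond and C3-C2 rises to a double bond, which leaves C3 bearing two double bonds, one to C2 and one to its oxygen.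

We have computed 41 reactions of this reaction's class ourselves and counted them into a card (the numbers of one class's reactions, counted together); as drawn, each of them is an electrocyclic ring opening of a cyclobutenone to a vinylketene; without exception they start from a 4-methylcyclobutenone with a group at position 3; the card takes, of each reaction, the path that forms the new stereogenic double bond in the (Z) form. Energies are electronic energies at ωB97M-V/def2-TZVP//B3LYP-D3(BJ)/def2-SVP in the gas phase; a barrier counts from the minimum at the reactant end of the path. The card's median barrier is 27.9 kcal/mol, and eight of ten of its barriers lie between 27.0 kcal/mol and 31.3 kcal/mol. The card checks itself: one member is left out and estimated by the median of the rest, and so each in turn; the mean miss is 1.0 kcal/mol, and for 83% of the members the estimate comes within two kcal/mol. The card's estimate for this reaction, made without it, comes to 27.9 kcal/mol. Computed, this reaction's barrier comes to 28.5 kcal/mol. Of the card's barriers eight in ten fill a range, and this one lies inside it. At 0.6 kcal/mol too low, the estimate's miss is smaller than the card's mean error of 1.0 kcal/mol. At the saddle point, the card has C3-C9 between 2.08 Å and 2.12 Å in eight of ten reactions and estimates 2.09 Å; calculated: 2.09 Å.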